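What the forecaster could see was the drawing of the two molecules and the bonds that change; what it could not see was any number from the calculation. The step as drawn is `O=C1CC[N+:3](=[CH2:7])[N-:2]1.C[C:1]#[C:4]c1cccc(F)c1>>C[C:1]1=[C:4](c2cccc(F)c2)[CH2:7][N:3]2CCC(=O)[N:2]21`. As drawn, from left to right, this step is a 1,3-dipolar cycloaddition of an azomethine imine to an alkyne. Partner A is `[CH2:7]=[N+:3]1CCC(=O)[N-:2]1`, which bears N2, N3 and C7, and partner B is `C[C:1]#[C:4]c1cccc(F)c1`, which bears C1 and C4.

Partner A holds a five-membered ring with a carbonyl group. In that molecule N2 carries the formal negative charge and is bonded to the carbonyl carbon, while N3 carries the formal positive charge and is double-bonded to the methylene carbon C7. In partner B a triple bond joins C1, which bears a methyl group, to C4, which bears a meta-fluorophenyl group. Two bonds form, C7-C4 and N2-C1. In the drawn product C7-N3 is a single bond and C4-C1 is a double bond. The product has two fused five-membered rings.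

The forecaster argued that an internal alkyne should react less readily than a terminal one. It expected a barrier above those of the most reactive dipolarophiles. The forecaster reasoned that the carbonyl group next to N2 would drain some of the negative charge of the dipole. It expected C7-C4 to be the shorter forming bond at the transition state, with the electrophilic iminium carbon meeting the aryl end of the alkyne; it was probably mistaken in taking that for the nucleophilic end, which in such an alkyne is usually the methyl-bearing carbon. N2-C1 should be the longer one, with a carbonyl-damped nitrogen meeting the methyl-bearing carbon. The forecaster pictured a central transition state, with both distances above bonding values and the alkyne already bending.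

In the calculation, the path runs in one stage. The carbon-carbon bond comes first: the path ends with C7-C4 measuring 1.52 Å at the product end of the path, and the optimised saddle point has C7-C4 measuring 2.17 Å at the transition state. The forecast of 2.25 Å for C7-C4 proved 0.08 Å too long, which counts as a hit. The new nitrogen-carbon bond has N2-C1 measuring 1.39 Å at the product end of the path, and the saddle point shows N2-C1 measuring 2.25 Å at the transition state. As for N2-C1, the forecast of 2.40 Å for N2-C1 proved 0.15 Å too long, which counts as a hit.

Bond orders give a second measure of the same structure, and charges are IAO charges and bond orders are Wiberg bond orders in the IAO basis, at B3LYP-D3(BJ)/def2-SVP. The saddle point carries C7-C4 with a bond order of 0.34 at the transition state and N2-C1 with a bond order of 0.27. The bonds already present in the partners appear as C7-N3 with a bond order of 1.40 and C4-C1 with a bond order of 2.37. C7-C4 has made 33% of its change in bond order, and N2-C1 has made 25% of its change in bond order. On average the two forming bonds stand at 29% of their change in bond order, and the structure has a synchronicity of 0.86 at the transition state. Turning to the look of the saddle point, the blind forecast that the transition state would be central does not hold: this is an early transition state.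

Among the frontier orbitals, the gap from the HOMO of partner A to the LUMO of partner B at B3LYP-D3(BJ)/def2-SVP, 5.1 eV, is larger than the gap from the HOMO of partner B to the LUMO of partner A at B3LYP-D3(BJ)/def2-SVP, 4.7 eV. Across the saddle point, partner A has given up 0.03 e of charge at the transition state, and partner B has taken up 0.03 e of charge at the transition state.

The energies remain. The level is ωB97M-V/def2-TZVP//B3LYP-D3(BJ)/def2-SVP in the gas phase, the energies are given in electronic energy with zero-point energy and a barrier is counted from the complex of the two partners, unless something else is named. The step as a whole has a reaction energy of -45.5 kcal/mol in electronic energy with zero-point energy between the minima at the two ends of the path at ωB97M-V/def2-TZVP//B3LYP-D3(BJ)/def2-SVP in the gas phase. The height from the complex comes next, on shared geometries. On the geometries optimised at B3LYP-D3(BJ)/def2-SVP, the saddle point's and those of the minima on both sides, the barrier in electronic energy with zero-point energy above the complex of the two partners in the gas phase comes to 17.5 kcal/mol at B3LYP-D3(BJ)/def2-SVP, 19.7 kcal/mol at B3LYP-D3(BJ)/def2-TZVP, 18.4 kcal/mol at M06-2X/6-31G(d), 17.0 kcal/mol at PBE0-D3(BJ)/def2-TZVP and 19.5 kcal/mol at ωB97M-V/def2-TZVP. The blind forecast of 22.0 kcal/mol for the barrier in electronic energy with zero-point energy above the complex of the two partners at ωB97M-V/def2-TZVP//B3LYP-D3(BJ)/def2-SVP in the gas phase proved 2.5 kcal/mol too high.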